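`O=c1o[cH:5][cH:4][cH:8][c:9]1Cl.c1coc([C:1]#[CH:6])c1>>O=C1O[C@@H:5]2[CH:4]=[CH:8][C@@:9]1(Cl)[C:1](c1ccco1)=[CH:6]2`

`O=c1o[cH:5][cH:4][cH:8][c:9]1C(F)(F)F.c1coc([C:1]#[CH:6])c1>>O=C1O[C@H:5]2[CH:4]=[CH:8][C@:9]1(C(F)(F)F)[C:1](c1ccco1)=[CH:6]2`

As drawn, from left to right, either reaction is a Diels-Alder reaction of a 2-pyrone with an alkyne.

The single change between the two reactions is the group on C9 of the pyrone: a chlorine atom in the chloro member, a trifluoromethyl group in the trifluoromethyl member. The pyrone is a six-membered ring of five carbon atoms and one oxygen atom. Its carbonyl carbon stands between the ring oxygen and C9, and from the ring oxygen the ring runs through C5, C4 and C8 back to C9. These four atoms are the diene, with C4-C5 and C9-C8 as its double bonds. The partner in both members is a terminal alkyne with the triple bond C1-C6: C6 carries hydrogen, and C1 carries a furan ring through the furan carbon next to the furan oxygen. In both members two bonds form, C9-C1 and C5-C6, and no bond breaks. C4-C5 drops to a single bond, C9-C8 drops to a single bond, C8-C4 rises to a double bond, and the triple bond C1-C6 becomes a double bond. The varied group thus sits directly on an atom that gains a bond. Each product is a bicyclic lactone with C5 and C9 as bridgeheads, joined by the C8-C4 double bond, by the C1-C6 double bond with the furan ring on C1, and by the ester bridge. The chlorine atom or the trifluoromethyl group stays on bridgehead C9.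

Which barrier is the lower is said only for gaps over 1.0 kcal/mol; no structure is optimised anew for either level: the geometries are those of B3LYP-D3(BJ)/def2-SVP; for either member a barrier is the height above the separated molecules; the kind of energy and the medium stay the same throughout: electronic energy, in the gas phase.

At M06-2X/def2-TZVP the barrier is 21.1 kcal/mol for the chloro member and 21.9 kcal/mol for the trifluoromethyl member; with 0.8 kcal/mol between the two, the barriers are too close to call.

The chloro member's barrier stands at 21.4 kcal/mol and the trifluoromethyl member's at 22.8 kcal/mol at ωB97M-V/def2-TZVP, a gap of 1.4 kcal/mol with the chloro member as the lower.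

The chloro member's barrier moves by +0.3 kcal/mol from M06-2X/def2-TZVP to ωB97M-V/def2-TZVP, the trifluoromethyl member's by +0.9 kcal/mol; the gap, the trifluoromethyl member's barrier less the chloro member's, goes from +0.8 kcal/mol to +1.4 kcal/mol: a move of 0.6 kcal/mol.

Across 533 counted pairs of 315 reactions in this class, the sizes of the moves have these medians: 0.5 kcal/mol for a barrier, 0.3 kcal/mol for a gap; for eight of ten gaps the move is 0.6 kcal/mol or less; the order that is called at M06-2X/def2-TZVP, in 319 pairs, stands at ωB97M-V/def2-TZVP in 273, is turned round in none and is too close to call in 46; this pair is among those counted.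

Turning to a further pair of the class, take the gap at M06-2X/def2-TZVP as the estimate of the gap at ωB97M-V/def2-TZVP, usually to within 0.6 kcal/mol; a single barrier moves further, though by less than twice as much: 0.5 kcal/mol in the median against 0.3 kcal/mol; these numbers are on the change of level alone, not on how true either level is.

This pair's own move of the gap, 0.6 kcal/mol, lies within the 0.6 kcal/mol that covers eight cases of ten; and an order that cannot be called at M06-2X/def2-TZVP is called at ωB97M-V/def2-TZVP: the lower barrier is the chloro member's.

How often such an estimate holds was counted on some computed cases of the class; for further cases it may hold less often.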